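What happens to the atoms in this step, and how far is its barrier corrected?

Good question; let us begin with the drawing, reading the groups at the reacting atoms: `N#C[C:9]#[N+:7][CH-:1][C:2]1=[C:6]([CH3:5])CCC1>>N#C/[CH:9]=[N:7]/[CH:1]=[C:2]1/CCC[C:6]1=[CH2:5]`.

As drawn, from left to right, this step is a [1,6] shift of hydrogen from a methyl group, cis to the dipole on the far carbon of the vinyl group, to the nitrile carbon of a C-vinyl nitrile ylide, giving a 2-azatriene.

A cyano group sits on C9, the carbon that receives the hydrogen, and C9 is triply bonded to N7, which carries the formal positive charge. N7 is bonded to C1, a carbon with one hydrogen and the formal negative charge. C1 is attached to C2, and C2 is doubly bonded to C6 in a five-membered carbon ring whose other three ring atoms are methylene groups. C6 bears the methyl group, and its carbon C5 holds H5, the hydrogen that moves.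

Now the bonds. H5-C5 breaks and H5-C9 forms. C6-C2 drops to a single bond. C5-C6 rises to a double bond, and C2-C1 rises to a double bond. The product is neutral: C9 bears the former H5 and the cyano group and has a double bond to N7, and C5 is a methylene end on the ring.

In this class one molecule passes through the saddle point; its barriers here are measured from the reactant at its lowest located minimum, at B3LYP-D3(BJ)/def2-SVP, gas phase, on that level's own geometries and harmonic frequencies. To the electronic barrier is added the change in zero-point energy, the energy that a molecule's vibrations keep even at absolute zero. This step shows 16.6 kcal/mol as electronic barrier and 14.3 kcal/mol with zero-point energy, hence a correction of -2.3 kcal/mol. The corrections of 166 counted steps of the class have a median of -2.2 kcal/mol; four fifths lie from -2.5 kcal/mol to -2.0 kcal/mol; the step told here lies inside that range. To estimate a further step of this class, take 2.2 kcal/mol off its electronic barrier and expect to be within 0.3 kcal/mol, as for at least four in five counted steps. Applied here the rule yields 14.4 kcal/mol, the calculation 14.3 kcal/mol; that leaves 0.1 kcal/mol, which is inside the margin.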